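`C/[N:8]=[N+:6](\C)[N-:5]C(=O)C(F)(F)F.CC(=O)O[CH:3]=[CH2:9]`

Which bonds have to be made and which broken among N8, N5, C3 and C9 in `C/[N:8]=[N+:6](\C)[N-:5]C(=O)C(F)(F)F.CC(=O)O[CH:3]=[CH2:9]>>CC(=O)O[C@@H:3]1[N:8](C)[N:6](C)[N:5](C(=O)C(F)(F)F)[CH2:9]1`? As drawn, from left to right, this step is a 1,3-dipolar cycloaddition of an azimine to an alkene. The azimine `C/[N:8]=[N+:6](\C)[N-:5]C(=O)C(F)(F)F` is an open chain of three nitrogens. N8 carries a methyl group and is drawn double-bonded to N6; N6 carries a methyl group of its own and the formal positive charge; N5 carries the formal negative charge and a trifluoroacetyl group. The alkene `[CH2:9]=[CH:3]OC(C)=O` is vinyl acetate: C3 bears the acetoxy group, attached through oxygen, and one hydrogen, while C9 is the terminal methylene carbon. Two bonds form, N8-C3 and N5-C9. This pairing, as drawn, joins the acetoxy-bearing carbon to the methyl-bearing end of the azimine, and the methylene carbon to the acylated end. The drawing has no pair of atoms that parts: N8-N6 drops to a single bond, and C3-C9 drops to a single bond. The product `CC(=O)O[C@H:3]1[CH2:9][N:5](C(=O)C(F)(F)F)[N:6](C)[N:8]1C` is a saturated five-membered ring of three nitrogens and two carbons, and it carries no formal charge on any atom. Its ring runs from C3 through N8, N6 and N5 to C9, and C9 is bonded to C3. Each of the three ring nitrogens has three single bonds, and N5 is an amide nitrogen. C3 is a stereocentre, drawn with one configuration. Electronic energies in the gas phase are used throughout; each reaction energy is taken between the separate, relaxed molecules of the two sides; only the level of the energy changes: the geometries are those of B3LYP-D3(BJ)/def2-SVP. This step's reaction energy is -46.5 kcal/mol at M06-2X/def2-TZVP and -48.9 kcal/mol at ωB97M-V/def2-TZVP, a shift of -2.4 kcal/mol. In this class, with 232 steps counted, the median shift is -2.1 kcal/mol and eight of ten fall between -2.6 kcal/mol and -1.2 kcal/mol; this step is among those counted and lies inside that span. Given a further step of the class, the reaction energy at ωB97M-V/def2-TZVP is estimated as the one at M06-2X/def2-TZVP less 2.1 kcal/mol, with a margin of 0.9 kcal/mol, as far as that span reaches from the median; such a margin covers the move from one level to the other and says nothing of the error left at the second. Worked on this step, -46.5 kcal/mol less 2.1 kcal/mol makes -48.6 kcal/mol; at ωB97M-V/def2-TZVP the calculation gives -48.9 kcal/mol, a gap of 0.3 kcal/mol, inside the margin.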